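The groups on and beside the reacting atoms can be read straight from `C/[N+:6]([CH2-:5])=[CH:9]/[C:1](C)=O.c1cc(C[C:4]#[CH:3])co1>>C[N:6]1[CH2:5][CH:3]=[C:4](Cc2ccoc2)[C@H:9]1[C:1](C)=O`. In the left-hand species, N6 bears a methyl group and a formal positive charge, and it is bonded to two further carbons, C5 and C9. C5 is a methylene end with a formal negative charge. C9 carries one hydrogen and is joined to C1, the carbonyl carbon of an acetyl group. The two ends of the three-atom unit therefore differ: one holds two hydrogens, the other one hydrogen and the acetyl group. In the other species, C3 is the terminal carbon of the triple bond and holds one hydrogen, while C4 holds a methylene linker to a furan ring. That ring is drawn alike on both sides of the arrow. As drawn, from left to right, this step is a 1,3-dipolar cycloaddition of an azomethine ylide to an alkyne. As drawn, C9-C4 and C5-C3 are the two new bonds: C9 becomes bonded to the carbon with the linker, and C5 to the carbon with the hydrogen. C4-C3, a triple bond on the left, stands as a double bond on the right, and N6-C9 drops from a double bond to a single bond. The drawn product holds a five-membered ring with one nitrogen atom, a methyl group on that nitrogen and an acetyl group on a neighbouring ring carbon.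

Open at this stage are the place of the transition state on the path, its height, and the progress of the forming bonds there. In what follows, energies are given in electronic energy at B3LYP-D3(BJ)/def2-SVP in the gas phase and a barrier is counted from the complex of the two partners, unless something else is named. For the forming bonds, the bond orders are of Wiberg's kind, in the IAO basis and the charges are IAO charges. Where on the path does the transition state lie? The transition state is reached at 28% of the stretch of the path in which the bonds change. How high does it stand? The calculation gives a barrier of 9.0 kcal/mol above the complex of the two partners, in electronic energy at B3LYP-D3(BJ)/def2-SVP in the gas phase. Beside it stands a barrier of 11.2 kcal/mol above the complex of the two partners, in electronic energy at ωB97M-V/def2-TZVP//B3LYP-D3(BJ)/def2-SVP in the gas phase. How far along are the two forming bonds at that point? The two forming bonds have made 23% of their change in bond order at the transition state, on average: by that measure (under 40% early, over 60% late) it is early; where it lies on the way, in per cent of the stretch, is another measure. Along the path the bonds change in one stage.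

Past the saddle point, what do C9-C4 and C5-C3 look like? Once 49% of the stretch of the path in which the bonds change lies behind, the electronic energy at B3LYP-D3(BJ)/def2-SVP in the gas phase has come to 1.4 kcal/mol above the complex of the two partners; C9-C4 measures 2.36 Å (bond order 0.40), C5-C3 measures 1.93 Å (0.66). Then the same two pairs, C9 with C4 and C5 with C3, are the atoms to read: once 99% of that stretch lies behind, the energy has come to -49.8 kcal/mol; C9-C4 measures 1.62 Å (bond order 0.91), C5-C3 measures 1.54 Å (1.00). The point at 99% of that stretch is not the path's end: its energy stands 8.6 kcal/mol above the minimum at the product end of the path. The step carries a reaction energy of -58.4 kcal/mol between the minima at the two ends of the path, in electronic energy at B3LYP-D3(BJ)/def2-SVP in the gas phase.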